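Question: for the step `C[n:9]1[n:1][n:5][c:4](-c2ccc(-c3ccccc3)cc2)[n:3]1>>C[N-:9][N+:3]#[C:4]c1ccc(-c2ccccc2)cc1.[N:1]#[N:5]`, what does "the barrier" mean, and which numbers can one saddle point carry?

The bonds C4-N5 and N9-N1 break, and no new bond forms. C4-N3 and N1-N5 remain, and the right side draws each of them as a triple bond. N1 and N5 leave as dinitrogen. N9 keeps its methyl group and ends with a negative formal charge, N3 ends with a positive one, and C4 keeps its biphenyl group. The reactant is a five-membered ring with four nitrogens and one carbon, and that ring is gone on the right. As drawn, from left to right, this step is a loss of dinitrogen from a 2,5-disubstituted tetrazole to a nitrile imine.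

Three things are open. How high is the saddle point? What happens to that height as one kind of energy gives way to the next? From which minimum does the count start?

The level is ωB97M-V/def2-TZVP//B3LYP-D3(BJ)/def2-SVP in the gas phase and the energies are given in electronic energy, unless something else is named; a barrier is counted from the reactant at its lowest located minimum. The calculation assigns the step a 51.8 kcal/mol barrier in electronic energy above the reactant at its lowest located minimum at ωB97M-V/def2-TZVP//B3LYP-D3(BJ)/def2-SVP in the gas phase.

Zero-point motion is the first term to add, and with it the step carries a 47.9 kcal/mol barrier in electronic energy with zero-point energy above the reactant at its lowest located minimum at ωB97M-V/def2-TZVP//B3LYP-D3(BJ)/def2-SVP in the gas phase. The thermal terms come next, and the step then shows a 48.6 kcal/mol barrier in enthalpy above the reactant at its lowest located minimum at ωB97M-V/def2-TZVP//B3LYP-D3(BJ)/def2-SVP in the gas phase. The next rung of the ladder is a 47.0 kcal/mol barrier in free energy (harmonic, 1 atm) above the reactant at its lowest located minimum at ωB97M-V/def2-TZVP//B3LYP-D3(BJ)/def2-SVP in the gas phase. Set side by side, going from electronic energy to free energy (harmonic, 1 atm) at B3LYP-D3(BJ)/def2-SVP in the gas phase lowers the barrier, counted from the reactant at its lowest located minimum, by 4.7 kcal/mol.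

The treatment of low modes after Grimme gives each vibration an entropy between that of a harmonic oscillator and that of a free rotor, closer to the rotor the softer the vibration, while zero-point energy and enthalpy stay harmonic. With this treatment the step has a 47.2 kcal/mol barrier in free energy (low modes after Grimme, 1 atm) above the reactant at its lowest located minimum at ωB97M-V/def2-TZVP//B3LYP-D3(BJ)/def2-SVP in the gas phase.

The standard state comes at the end of the ladder. Here the step has a 47.0 kcal/mol barrier in free energy (harmonic, 1 M) above the reactant at its lowest located minimum at ωB97M-V/def2-TZVP//B3LYP-D3(BJ)/def2-SVP in the gas phase, and beside it stands a 47.2 kcal/mol barrier in free energy (low modes after Grimme, 1 M) above the reactant at its lowest located minimum at ωB97M-V/def2-TZVP//B3LYP-D3(BJ)/def2-SVP in the gas phase.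

The remaining question is where the count starts. The reactant on the left is one molecule. The path has an end of its own on that side, and there the step shows a 51.8 kcal/mol barrier in electronic energy above the minimum at the reactant end of the path at ωB97M-V/def2-TZVP//B3LYP-D3(BJ)/def2-SVP in the gas phase.

The path ends at the two products, `C[N-][N+]#Cc1ccc(-c2ccccc2)cc1` and `N#N`. The step closes with a 26.9 kcal/mol reaction energy in electronic energy between the minima at the two ends of the path at ωB97M-V/def2-TZVP//B3LYP-D3(BJ)/def2-SVP in the gas phase. Beside it stands a 25.3 kcal/mol reaction energy in electronic energy between the minima at the two ends of the path at B3LYP-D3(BJ)/def2-SVP in the gas phase.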